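In `Clc1ccccc1[N:7]=[N+:3]=[N-:1].NC(=O)[CH:4]=[CH2:9]>>NC(=O)[C@@H:4]1[N:1]=[N:3][N:7](c2ccccc2Cl)[CH2:9]1` two bonds have to be made, N7-C9 and N1-C4, and none has to break outright: N7-N3 drops to a single bond and C9-C4 drops to a single bond. The azide `[N-:1]=[N+:3]=[N:7]c1ccccc1Cl` offers a chain of three nitrogens, N7, N3 and N1. N7 carries the ortho-chlorophenyl ring, N3 bears a formal positive charge and N1 bears a formal negative charge. The alkene `[CH2:9]=[CH:4]C(N)=O` is acrylamide: C4 bears the carboxamide group and one hydrogen, and C9 is the methylene end. The two ends of the nitrogen chain take up the new bonds, N7 at the methylene carbon C9 and N1 at the amide-bearing carbon C4. The middle nitrogen N3 takes no new partner and stays joined to N7 and N1. The three-atom chain and the two-carbon unit thus close into the triazoline ring of `NC(=O)[C@H]1CN(c2ccccc2Cl)N=N1`, and this cycloaddition makes both new bonds in the same step.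

The product can be read atom by atom. N7 now has three single bonds, to the aryl carbon, to N3 and to C9. N1 has a single bond to C4 and a double bond to N3, and N1 and N3 are joined by a double bond in both drawings. The formal charges of the azide are gone from the product as drawn. C4 now carries the amide group, a hydrogen, N1 and C9, which makes it a stereocentre, and the product is drawn as one of its two mirror forms. C9 carries N7, C4 and two hydrogens. The benzene ring, the chlorine and the amide group bear no labels and keep their bonds. At the saddle point the reacting atoms N7, N3, N1, C4 and C9 form a ring of five atoms, and the amide carbonyl group is s-cis to the reacting C9-C4 double bond.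

Each number in a solvent rests on single points at the gas-phase geometries, in electronic energy at B3LYP-D3(BJ)/def2-SVP, and is set against the gas phase; the barrier is counted from the complex of the two partners; up to 0.5 kcal/mol counts as about the same. In the calculation the step has a barrier of 18.1 kcal/mol in the gas phase. For acetonitrile, the conductor-like model lowers the barrier by 0.9 kcal/mol; SMD lowers it by 1.6 kcal/mol. For toluene, the conductor-like model lowers the barrier by 0.4 kcal/mol; SMD lowers it by 1.5 kcal/mol: the first counts as about the same as in the gas phase. Acetonitrile and toluene leave the barrier 0.5 kcal/mol apart, which counts as about the same, both in the conductor-like model. Charges are IAO charges. The labelled atoms are, as drawn, the three azide nitrogens N1, N3 and N7 and the two alkene carbons C4 and C9; at them N7-C9 and N1-C4 form, N7-N3 drops to a single bond and C9-C4 drops to a single bond. The labelled atoms bear 0.27 e less charge, whatever its sign, at the transition state than at the reactant end of the path. Of every 100 of the 7,221 steps computed alike whose labelled atoms bear over 0.10 e less charge, signs aside, at the transition state, acetonitrile in the conductor-like model lowers the barrier in 31, leaves it about the same in 37 and raises it in 32: this step is one of the 31 with the lower barrier; in SMD acetonitrile lowers this step's barrier.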